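Groups on the reacting atoms, straight off the drawing: `S(=O)(c1c(c(NC(=O)N[C@H]2C(Cl)=CCC2)ccc1Cl)O)(C(C)(CC[OH:4])C)=O.c1[n+:7]([C:9](=O)C)ccc(c1)N(C)C.O=[C:6](C(C)C)[O-:2]>>O=[C:9](C)[O:4]CCC(C)(S(c1c(ccc(NC(N[C@@H]2CCC=C2Cl)=O)c1O)Cl)(=O)=O)C.CC([C:6](=O)[OH:2])C.N(c1cc[n:7]cc1)(C)C`. In the substrate, O4 is a hydroxyl oxygen carrying H4. It sits on a methylene, and a second methylene joins that to a carbon bearing two methyl groups and the sulfonyl group. In the acetyl dimethylaminopyridinium, C9 is the acetyl carbonyl carbon: it bears a methyl group and a doubly bonded oxygen, and it is joined to N7, the ring nitrogen with the formal positive charge. The dimethylamino group stands across the ring from N7. In the isobutyrate, O2 is a carboxylate oxygen on C6, and C6 carries an isopropyl group.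

Bond changes as drawn: O4-C9 forms, H4-O2 forms, C9-N7 breaks, O4-H4 breaks. In the products O4 carries the acetyl group, the former H4 sits on O2, and N7 is a neutral ring nitrogen. In kind, the step is an acyl transfer from an acyl pyridinium ion to an alcohol, with a carboxylate taking the proton.

The forecaster had the drawings, the bonds that change, the method and the questions, but no number. The forecaster reasoned that the transition state would keep much of the charge attraction of the ion pair in the gas phase. The forecaster judged C9 very electrophilic because of the positively charged ring. It expected the dimethylamino group to temper this somewhat. The main cost of the barrier should be the loss of carbonyl conjugation and the ordering of the three partners into a cyclic arrangement. The forecaster expected C9-N7 to be stretched but unbroken at the transition state, since the pyridine should be a good leaving group. The forecaster reasoned that alcohol oxygen would be a weak nucleophile until deprotonated. It also reasoned that the carboxylate would be a strong base in the gas phase. The proton should then be largely transferred at the transition state, with H4 closer to O2 than to O4.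

Now the saddle point itself. The transition state has O4-C9 measuring 1.86 Å and H4-O2 at 1.30 Å and C9-N7 at 1.55 Å and O4-H4 at 1.12 Å. The reactant side has C9-N7 measuring 1.48 Å at the reactant end and an O4-H4 distance of 1.00 Å at the path's start. The product side has an O4-C9 separation of 1.36 Å at the product end and an H4-O2 distance of 0.99 Å at the end of the path. For the C9-N7 bond, the blind forecast of 1.80 Å for C9-N7 at the saddle point turned out 0.25 Å too long. The forecast of 1.12 Å for H4-O2 proved 0.18 Å too short.

Note for later: the Wiberg bond orders come from GFN2-xTB. The forming bonds show an O4-C9 bond order of 0.38 at the transition state and an H4-O2 bond order of 0.32. The breaking bonds show a C9-N7 bond order of 0.80 and an O4-H4 bond order of 0.50. The carboxylate bond C6-O2 has a C6-O2 bond order of 1.42.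

How high is the step? Energies and coordinates come from OrbMol v2 (a neural network potential). The potential approximates ωB97M-V with def2-TZVPD. The electronic energies were corrected by a small network trained on like steps at the potential's target DFT level. The measure is gas-phase electronic energy, from the starting minimum; at the reactant end the molecules lie together as one complex. This step has a barrier of 4.8 kcal/mol. The blind guess of 11.0 kcal/mol for the barrier was 6.2 kcal/mol too high. The step comes with a reaction energy of -18.1 kcal/mol, between the path's two minima, with the products still together as one complex. The start is one located arrangement of the partners, in one conformer, which need not be the lowest. Zero-point energy is left out of the electronic energies, while a hydrogen moves in this step. Not drawn is a hydrogen bond at all three points, from a hydrogen on nitrogen that stays on its atom to an oxygen (one bond from C6). A hydrogen bond that is not drawn joins another hydrogen on nitrogen that stays on its atom to an oxygen (one bond from C6) at all three points. At the end of this path the pyridine has left the carbon; a shallow tetrahedral adduct on the way is not ruled out at the reference level.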